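`N#Cc1cccc([C:4](/[CH:9]=[CH:3]\[CH:8]=[CH2:2])=[CH2:7])c1`

Across twelve members that differ only in the group on C4, how high is the barrier to ring closure, and which other quantity changes from member to member along with it?

The group that varies sits directly on C4, a reacting atom, and C4 is bonded to C7, one end of the bond that forms. The other atoms of the reacting chain carry hydrogen alone: C7 and C2 are methylene ends, and C9, C3 and C8 each bear one hydrogen. Take the 3-cyanophenyl member: `N#Cc1cccc([C:4](/[CH:9]=[CH:3]\[CH:8]=[CH2:2])=[CH2:7])c1>>N#Cc1cccc([C:4]2=[CH:9][CH:3]=[CH:8][CH2:2][CH2:7]2)c1`. The chain runs C7, C4, C9, C3, C8, C2 with three double bonds as drawn, and its two methylene ends join. C2-C7 forms. C8-C3 and C9-C4 each rise to a double bond, and C2-C8, C3-C9 and C4-C7 each drop to a single bond. The product is a six-membered ring with two double bonds, and this holds for every member.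

What differs is the atom that ties the group to C4 and what lies beyond it. In five members that atom belongs to a benzene ring: 3-cyanophenyl, 3,5-difluorophenyl, 4-bromophenyl, 4-hydroxyphenyl and 2-chlorophenyl. Their ring substituents stand at different places: chlorine ortho to the link in `[CH2:2]=[CH:8]/[CH:3]=[CH:9]\[C:4](=[CH2:7])c1ccccc1Cl`, the cyano group and the two fluorines meta, bromine and the hydroxyl group para. Two members link through a carbon of a ring that holds nitrogen: 4-pyridyl, with the nitrogen para to the link, and oxazol-2-yl, whose linking carbon lies between the ring nitrogen and the ring oxygen. The cyclopropyl group links through a carbon of a three-membered ring, and the carbamoyl group through a carbonyl carbon, as in `[CH2:2]=[CH:8]/[CH:3]=[CH:9]\[C:4](=[CH2:7])C(N)=O`. An oxygen is bonded to C4 in the phenoxy member `C=C/C=C\C(=C)Oc1ccccc1` and the methoxycarbonyloxy member `C=C/C=C\C(=C)OC(=O)OC`, and a nitrogen in the acetamido member `C=C/C=C\C(=C)NC(C)=O`.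

How high is the barrier in each case? Unless something else is named, an energy here is an electronic energy at ωB97M-V/def2-TZVP on geometries from B3LYP-D3(BJ)/def2-SVP in the gas phase, and a barrier is counted from the reactant at its lowest located minimum. Set a benzene-ring member beside an oxygen-linked one: the barrier in electronic energy above the reactant at its lowest located minimum at ωB97M-V/def2-TZVP//B3LYP-D3(BJ)/def2-SVP in the gas phase for the 3-cyanophenyl member, 26.8 kcal/mol, is lower than that for the phenoxy member, 29.3 kcal/mol. With a three-membered ring on C4 in one case and an oxygen on C4 in the other, the barrier in electronic energy above the reactant at its lowest located minimum at ωB97M-V/def2-TZVP//B3LYP-D3(BJ)/def2-SVP in the gas phase for the cyclopropyl member, 28.4 kcal/mol, and that for the methoxycarbonyloxy member, 29.0 kcal/mol, are about the same. Two halogen-bearing benzene rings come next, and the barrier in electronic energy above the reactant at its lowest located minimum at ωB97M-V/def2-TZVP//B3LYP-D3(BJ)/def2-SVP in the gas phase for the 4-bromophenyl member, 27.0 kcal/mol, and that for the 3,5-difluorophenyl member, 26.9 kcal/mol, are about the same. A hydroxyl-bearing ring and a carbonyl carbon on C4 form the following pair: the barrier in electronic energy above the reactant at its lowest located minimum at ωB97M-V/def2-TZVP//B3LYP-D3(BJ)/def2-SVP in the gas phase for the 4-hydroxyphenyl member, 27.0 kcal/mol, and that for the carbamoyl member, 28.0 kcal/mol, are about the same. A nitrogen on C4 is set against an ortho chlorine: the barrier in electronic energy above the reactant at its lowest located minimum at ωB97M-V/def2-TZVP//B3LYP-D3(BJ)/def2-SVP in the gas phase for the acetamido member, 27.1 kcal/mol, is lower than that for the 2-chlorophenyl member, 28.3 kcal/mol. The two rings that hold nitrogen remain: the barrier in electronic energy above the reactant at its lowest located minimum at ωB97M-V/def2-TZVP//B3LYP-D3(BJ)/def2-SVP in the gas phase for the oxazol-2-yl member, 26.7 kcal/mol, and that for the 4-pyridyl member, 27.0 kcal/mol, are about the same. Across all twelve members there is a range of 2.6 kcal/mol between the lowest and the highest value of the barrier in electronic energy above the reactant at its lowest located minimum at ωB97M-V/def2-TZVP//B3LYP-D3(BJ)/def2-SVP in the gas phase in the series.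

Which other quantity changes along with the barrier? Take the reaction energy, the difference between open chain and ring. An oxygen on C4 comes with a reaction energy for the phenoxy member of -21.7 kcal/mol in electronic energy between the separate, relaxed molecules of the two sides at ωB97M-V/def2-TZVP//B3LYP-D3(BJ)/def2-SVP in the gas phase. The second oxygen link carries a reaction energy for the methoxycarbonyloxy member of -22.0 kcal/mol in electronic energy between the separate, relaxed molecules of the two sides at ωB97M-V/def2-TZVP//B3LYP-D3(BJ)/def2-SVP in the gas phase. The benzene ring with the cyano group brings a reaction energy for the 3-cyanophenyl member of -22.9 kcal/mol in electronic energy between the separate, relaxed molecules of the two sides at ωB97M-V/def2-TZVP//B3LYP-D3(BJ)/def2-SVP in the gas phase. The ring with both nitrogen and oxygen brings a reaction energy for the oxazol-2-yl member of -24.5 kcal/mol in electronic energy between the separate, relaxed molecules of the two sides at ωB97M-V/def2-TZVP//B3LYP-D3(BJ)/def2-SVP in the gas phase.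

Now the saddle point. The bond orders are of Wiberg's kind, in the IAO basis, at B3LYP-D3(BJ)/def2-SVP. How far along the path does each transition state stand? The methoxycarbonyloxy, carbamoyl and acetamido groups each hold a carbonyl carbon within two bonds of C4. For these three, the transition state of the methoxycarbonyloxy member is early, the transition state of the carbamoyl member is early and the transition state of the acetamido member is early. Among the remaining groups, the transition state of the phenoxy member is central, and the transition state of the cyclopropyl member is central. For the new ring bond the calculation has a C2-C7 distance of 2.30 Å at the transition state of the methoxycarbonyloxy member, set beside a C2-C7 distance of 2.29 Å at the transition state of the acetamido member and a C2-C7 distance of 2.26 Å at the transition state of the cyclopropyl member.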